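A: We start at the reactant end of the path, where every bond stands as drawn: `C[Si](C)(C)C[C:1]1=[CH:9][S:6][C@H:4]1C>>C[Si](C)(C)C/[C:1](=[CH:4]\C)[CH:9]=[S:6]`.

B: Take the left side atom by atom.

A: The left side is a four-membered ring holding one sulfur and three carbons. Its atoms run C1, C9, S6, C4 and back to C1. C1 and C9 share the ring's double bond. C1 carries the trimethylsilylmethyl group, C9 carries one hydrogen, and C4 carries a methyl group and one hydrogen. S6 has two neighbours, C9 and C4.

B: Now the right side, and name each bond that changes.

A: The right side is an open chain, and the ring is gone. S6-C4 breaks, and it is the one bond drawn as lost. S6-C9 rises to a double bond, which leaves S6 at the end of the chain with C9 as its one neighbour. C1-C4 rises to a double bond. C9-C1 drops to a single bond. The trimethylsilylmethyl group stays on C1, and the methyl group stays on C4.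

B: Give the step its name.

A: The step drawn here, read from left to right, is a four-electron ring opening of a 2H-thiete.

B: Then set the terms for the path.

A: For all that comes next, here the level is B3LYP-D3(BJ)/def2-SVP in the gas phase, energies are told in electronic energy and a barrier is measured from the minimum at the reactant end of the path, save where something else is named. The bond orders are of Wiberg's kind, in the IAO basis. Along the path the bonds change in one stage.

B: Where does the transition state lie?

A: The transition state is reached at 52% of the stretch of the path in which the bonds change.

B: Then look at S6 and C4 at that point.

A: At 52% of the stretch of the path in which the bonds change, the electronic energy at B3LYP-D3(BJ)/def2-SVP in the gas phase is 21.8 kcal/mol above the minimum at the reactant end of the path, with S6-C4 at 2.45 Å (bond order 0.58).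

B: How high is the barrier?

A: The step has a 21.8 kcal/mol barrier at B3LYP-D3(BJ)/def2-SVP in the gas phase, in electronic energy, above the minimum at the reactant end of the path, alongside a 27.6 kcal/mol barrier at ωB97M-V/def2-TZVP//B3LYP-D3(BJ)/def2-SVP in the gas phase, in electronic energy, above the minimum at the reactant end of the path.

B: How far has the bond change come at the transition state?

A: Judged by how far the bond change has come at the transition state, 47% (under 40% early, over 60% late), the transition state is central; the per cent of the stretch says where it lies on the way, which is another measure.

B: At what point of the stretch is S6-C4 at the midpoint of its change?

A: S6-C4 has made half of its change by 54% of the stretch of the path in which the bonds change.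

B: Follow C4 and S6 on to where the stretch runs out.

A: At 100% of the stretch of the path in which the bonds change, the electronic energy at B3LYP-D3(BJ)/def2-SVP in the gas phase is 10.0 kcal/mol above the minimum at the reactant end of the path, with S6-C4 at 2.80 Å (bond order 0.18). From the point at 100% of that stretch the energy has 17.3 kcal/mol yet to fall to the minimum at the product end of the path. The calculation gives a reaction energy of -7.3 kcal/mol at B3LYP-D3(BJ)/def2-SVP in the gas phase, in electronic energy, between the minima at the two ends of the path.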